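The step is written `COC(OC)[N+:4]([B-:6](Cl)(Cl)[CH2:5][CH:2]=[CH2:7])=[CH2:3]>>COC(OC)[N:4]([B:6](Cl)Cl)[CH2:3][CH2:7][CH:2]=[CH2:5]`. On the left, B6 carries two chlorine atoms and the allyl chain through C5, and the chain ends in the methylene carbon C7. Its neighbour N4 bears the carbon with two methoxy groups and is double-bonded to the methylene carbon C3. N4 has a positive formal charge and B6 a negative one. On the right, C3 and N4 are joined by a single bond, B6 is neutral and keeps its two chlorine atoms, and the chain hangs from C3 through C7.

Reading across the arrow, C7-C3 forms and C5-B6 breaks. C7-C2 drops to a single bond, C2-C5 rises to a double bond, and N4-C3 drops to a single bond.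

The step drawn here, read from left to right, is a transfer of the allyl group from boron to the imine carbon within the adduct of an allylborane with an imine, over a ring of six, giving an aminoborane.

At the saddle point, the six atoms of the ring lie roughly as in the chair form of cyclohexane, not as in its boat form. How high is that saddle point? And what becomes of its height when the kind of energy, the level or the medium is exchanged?

A number needs a convention: the setting, unless another is named: electronic energy, ωB97M-V/def2-TZVP//B3LYP-D3(BJ)/def2-SVP, the gas phase, with a barrier measured from the reactant at its lowest located minimum. The calculation assigns the step a barrier of 5.9 kcal/mol at ωB97M-V/def2-TZVP//B3LYP-D3(BJ)/def2-SVP in the gas phase, in electronic energy, above the reactant at its lowest located minimum.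

The kinds of energy can now be taken in turn. Adding zero-point energy gives a barrier of 6.4 kcal/mol at ωB97M-V/def2-TZVP//B3LYP-D3(BJ)/def2-SVP in the gas phase, in electronic energy with zero-point energy, above the reactant at its lowest located minimum. The enthalpy of activation is the difference in enthalpy between the transition state and the reactant. For this step it appears as a barrier of 5.6 kcal/mol at ωB97M-V/def2-TZVP//B3LYP-D3(BJ)/def2-SVP in the gas phase, in enthalpy, above the reactant at its lowest located minimum. Free energy then gives a barrier of 7.6 kcal/mol at ωB97M-V/def2-TZVP//B3LYP-D3(BJ)/def2-SVP in the gas phase, in free energy (harmonic, 1 atm), above the reactant at its lowest located minimum. The shift can also be read on the geometry's own level, where the barrier, counted from the reactant at its lowest located minimum, rises by 1.7 kcal/mol when free energy (harmonic, 1 atm) takes the place of electronic energy at B3LYP-D3(BJ)/def2-SVP in the gas phase. A change of standard state gives a barrier of 7.6 kcal/mol at ωB97M-V/def2-TZVP//B3LYP-D3(BJ)/def2-SVP in the gas phase, in free energy (harmonic, 1 M), above the reactant at its lowest located minimum. The treatment of low modes brings a barrier of 7.3 kcal/mol at ωB97M-V/def2-TZVP//B3LYP-D3(BJ)/def2-SVP in the gas phase, in free energy (low modes after Grimme, 1 atm), above the reactant at its lowest located minimum. With both of those choices made, the step has a barrier of 7.3 kcal/mol at ωB97M-V/def2-TZVP//B3LYP-D3(BJ)/def2-SVP in the gas phase, in free energy (low modes after Grimme, 1 M), above the reactant at its lowest located minimum.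

What does the level of theory do while the structures stay fixed? On the geometries optimised at B3LYP-D3(BJ)/def2-SVP, the saddle point's and those of the minima on both sides, the barrier in electronic energy above the reactant at its lowest located minimum in the gas phase comes to 3.1 kcal/mol at B3LYP-D3(BJ)/def2-SVP, 4.6 kcal/mol at B3LYP-D3(BJ)/def2-TZVP, 5.8 kcal/mol at ωB97X-D/def2-TZVP and 5.9 kcal/mol at ωB97M-V/def2-TZVP. Taking the shifts one at a time, in electronic energy in the gas phase, the change from B3LYP-D3(BJ)/def2-SVP to B3LYP-D3(BJ)/def2-TZVP//B3LYP-D3(BJ)/def2-SVP raises the barrier, counted from the reactant at its lowest located minimum, by 1.5 kcal/mol. For the other functional, in electronic energy in the gas phase, the change from B3LYP-D3(BJ)/def2-SVP to ωB97X-D/def2-TZVP//B3LYP-D3(BJ)/def2-SVP raises the barrier, counted from the reactant at its lowest located minimum, by 2.7 kcal/mol.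

The continuum media come last. For the one treatment of acetonitrile, at B3LYP-D3(BJ)/def2-SVP, in electronic energy, a conductor-like polarizable continuum model of acetonitrile in place of the gas phase moves the barrier, counted from the reactant at its lowest located minimum, by 0.6 kcal/mol: the two values count as about the same. For the other, at B3LYP-D3(BJ)/def2-SVP, in electronic energy, the SMD (solvation model based on density) continuum model of acetonitrile in place of the gas phase moves the barrier, counted from the reactant at its lowest located minimum, by 0.6 kcal/mol: the two values count as about the same. Toluene takes the same two treatments: at B3LYP-D3(BJ)/def2-SVP, in electronic energy, a conductor-like polarizable continuum model of toluene in place of the gas phase moves the barrier, counted from the reactant at its lowest located minimum, by 0.4 kcal/mol: the two values count as about the same. In the second case, at B3LYP-D3(BJ)/def2-SVP, in electronic energy, the SMD (solvation model based on density) continuum model of toluene in place of the gas phase moves the barrier, counted from the reactant at its lowest located minimum, by 0.2 kcal/mol: the two values count as about the same.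

The step ends with a -22.6 kcal/mol reaction energy at B3LYP-D3(BJ)/def2-SVP in the gas phase, in electronic energy, between the minima at the two ends of the path. It also has a -22.3 kcal/mol reaction energy at ωB97M-V/def2-TZVP//B3LYP-D3(BJ)/def2-SVP in the gas phase, in electronic energy, between the minima at the two ends of the path.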